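Read as drawn, the reactant `C[Si](C)(C)C[C:5](/[CH:1]=[CH:2]\[CH:8]=[CH2:9])=[CH2:4]` is an open chain of six reacting carbons, C4, C5, C1, C2, C8 and C9, with three double bonds set alternately along it. Both ends, C4 and C9, are unsubstituted methylene carbons. The only substituent on the chain stands on C5, next to the C4 end: a methylene group that carries a trimethylsilyl group. The middle double bond has its two chain arms on the same side. In the product `C[Si](C)(C)C[C:5]1=[CH:1][CH:2]=[CH:8][CH2:9][CH2:4]1` the chain has become a six-membered ring. C9-C4 forms as the single new bond. C9-C8, C2-C1 and C5-C4 each drop to a single bond, while C8-C2 and C1-C5 each rise to a double bond.

The forecaster reasoned that the cis arrangement at the middle double bond would let the two ends reach one another directly. It reasoned that the ring closure should therefore be a single pericyclic event, with sigma bond formation and pi reorganisation going on together. For the height of the barrier the forecaster assumed the value it thought typical of an unsubstituted triene. The silyl-bearing substituent was thought to be a mild donor outside the conjugation, so the forecaster expected it to shift the barrier only slightly. The forecaster judged the step exothermic, a pi bond being traded for a sigma bond, and it reasoned that the transition state should therefore come with C4 and C9 still apart.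

Two conventions are needed for following the path: energies are given in electronic energy at B3LYP-D3(BJ)/def2-SVP in the gas phase, unless something else is named, and a barrier is counted from the minimum at the reactant end of the path. In addition, the charges are IAO charges and the bond orders are of Wiberg's kind, in the IAO basis.

The quantity to watch along the path is the separation of the two methylene ends. Close to the reactant end of the relevant stretch, at 5% of the stretch of the path in which the bonds change the electronic energy at B3LYP-D3(BJ)/def2-SVP in the gas phase is 8.6 kcal/mol above the minimum at the reactant end of the path, with C9-C4 at 2.73 Å (bond order 0.08). The next place to look is just beyond the top of the profile, where at 51% of that stretch the energy is 18.8 kcal/mol, with C9-C4 at 2.22 Å (bond order 0.50). For the location of the saddle point itself, the transition state comes at 46% of the stretch of the path in which the bonds change. The new bond supplies its own marker on the same scale: C9-C4 is half changed at 52% of that stretch.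

The top of this profile corresponds to a barrier in electronic energy above the minimum at the reactant end of the path at B3LYP-D3(BJ)/def2-SVP in the gas phase that comes to 19.2 kcal/mol. A single-point evaluation on the same geometries yields a barrier in electronic energy above the minimum at the reactant end of the path at ωB97M-V/def2-TZVP//B3LYP-D3(BJ)/def2-SVP in the gas phase that comes to 22.7 kcal/mol.

As regards the height, the blind forecast of 29.0 kcal/mol for the barrier in electronic energy above the minimum at the reactant end of the path at B3LYP-D3(BJ)/def2-SVP in the gas phase lies 9.8 kcal/mol over the calculated value. The blind forecast that the transition state would be early does not hold: judged by how far the bond changes have come, the transition state is central. On the course of the bond changes, the forecast that the path would run in one stage holds: along the path the bonds change in one stage.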